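`CC(C)[C:2]#[N+:8][O-:4].C[C:6]#[C:1]Br>>CC(C)[c:2]1[n:8][o:4][c:1](Br)[c:6]1C`

`CC(C)[C:2]#[N+:8][O-:4].CS[C:1]#[C:6]C>>CS[c:1]1[o:4][n:8][c:2](C(C)C)[c:6]1C`

As drawn, from left to right, either reaction is a 1,3-dipolar cycloaddition of a nitrile oxide to an alkyne.

The single change between the two structures is the group on C1 of the alkyne: the bromo member carries a bromine atom there, the methylthio member a methylthio group attached through its sulfur. The rest of the alkyne is common to both: C1 is triply bonded to C6, and C6 bears a methyl group. The nitrile oxide is the same molecule in both reactions, with an isopropyl group on C2, C2 triply bonded to N8, and N8 bonded to O4; N8 carries a formal positive charge and O4 a formal negative one. Two bonds form, C2-C6 and O4-C1, joining the two ends of the nitrile oxide to the two alkyne carbons. No bond is drawn as breaking: C2-N8, N8-O4 and C6-C1 all remain in the product as ring bonds. The changed group stands directly on C1, an atom that gains a new bond. Each product is an isoxazole, a five-membered ring of O4, N8, C2, C6 and C1, with the isopropyl group on C2, the methyl group on C6 and the bromine or methylthio group on C1.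

A gap is called only where it is larger than 1.0 kcal/mol; the barriers are given at B3LYP-D3(BJ)/def2-SVP, in the gas phase, all of them; the two barriers have the same kind of zero: the separated molecules; both kinds of energy are computed on one set of geometries, optimised at B3LYP-D3(BJ)/def2-SVP, with the harmonic frequencies from there; a free energy here means 298.15 K and an ideal gas at 1 atm for every molecule; at the saddle point the two molecules move as one: of two molecules' translation and rotation only one molecule's is left, and the free energy counts that loss where the electronic energy does not.

In electronic energy one finds a barrier of 13.9 kcal/mol for the bromo member and of 11.6 kcal/mol for the methylthio member: the two lie 2.3 kcal/mol apart, and the methylthio member has the lower barrier.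

In free energy, the bromo member has a barrier of 26.2 kcal/mol and the methylthio member one of 25.5 kcal/mol: 0.7 kcal/mol apart, and so too close to call.

From electronic energy to free energy the bromo member's barrier moves by +12.3 kcal/mol and the methylthio member's by +13.9 kcal/mol; the gap, the methylthio member's barrier less the bromo member's, goes from -2.3 kcal/mol to -0.7 kcal/mol: a move of 1.6 kcal/mol.

Among 182 counted pairs that 139 reactions of the class form, a barrier's move has a median size of 12.2 kcal/mol, a gap's move one of 0.6 kcal/mol, and eight of ten gaps move by no more than 1.2 kcal/mol; of the 99 pairs whose gap is called in electronic energy, the order in free energy is the same in 81, the reverse in 1 and too close to call in 17; this pair is among those counted.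

Turning to a further pair of the class, what the gap is in electronic energy serves as the estimate in free energy, and eight of ten stay within 1.2 kcal/mol of that; a single barrier is another matter: its median move, 12.2 kcal/mol, is at least twice the gap's, 0.6 kcal/mol; how true the harmonic treatment is lies outside these numbers.

This pair's own move of the gap, 1.6 kcal/mol, lies beyond the 1.2 kcal/mol that covers eight cases of ten; and the order that is called in electronic energy cannot be called in free energy.

How often such an estimate holds was counted on some computed cases of the class; for further cases it may hold less often.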